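What happens to the atoms of this acylsilane when its silicon shifts, and what barrier does the step carry?

Start with the groups on the reacting atoms, in the reaction as drawn: `C[Si:5](C)(C)[C:8](c1ccc(C#N)cc1)=[O:7]>>C[Si:5](C)(C)[O:7][C:8]c1ccc(C#N)cc1`. The step drawn here, read from left to right, is a 1,2-shift of silicon from carbon to oxygen in an acylsilane.

Take the left-hand structure, the reactant, one atom at a time. Si5 is a silicon carrying three methyl groups, and its fourth bond runs to C8. C8 is the carbonyl carbon: it has a double bond to O7, a single bond to Si5 and a single bond to an aryl ring. O7 is a terminal oxygen, bonded to C8 alone. The aryl ring is a benzene ring of six carbons. It carries a cyano group para to its point of attachment. That cyano group has no bond to any of the reacting atoms, and the drawing shows no formal charge on either side of the arrow.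

The changes lie among Si5, C8 and O7. The Si5-O7 bond forms, the Si5-C8 bond breaks, and C8-O7 drops to a single bond. The three methyl groups, the benzene ring and the cyano group appear on both sides with their bonds as they were. New in the product is the oxygen bridge: O7 links silicon to C8. C8 bears O7 and the aryl ring, with two bonds drawn to it and no hydrogen.

Barriers from the reactant at its lowest located minimum, in electronic energy, in the gas phase, on geometries optimised at B3LYP-D3(BJ)/def2-SVP. At B3LYP-D3(BJ)/def2-SVP this step's barrier is 36.0 kcal/mol, at B3LYP-D3(BJ)/def2-TZVP 32.7 kcal/mol: a move by -3.3 kcal/mol. The class's own record, 43 steps computed alike: a median move of -3.6 kcal/mol, eight of ten from -3.9 kcal/mol to -3.2 kcal/mol: this step lies inside that span. The barrier at B3LYP-D3(BJ)/def2-SVP with the class's median added came within 0.4 kcal/mol of the barrier at B3LYP-D3(BJ)/def2-TZVP in eight of ten or more of these steps: allow for as much on a next step of the class. For this step the sum is 32.4 kcal/mol and the barrier at B3LYP-D3(BJ)/def2-TZVP 32.7 kcal/mol: 0.3 kcal/mol apart, within the allowance; without the median added the miss is 3.3 kcal/mol; this step is one of the 43 steps counted.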